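`Fc1cccc(-c2ccc([C:9]3=[CH:4][C:6](=[O:5])[C:2](=[O:8])[O:1]3)cc2)c1`

At the reacting atoms of this molecule, C9 bears an aryl group, a phenyl ring that carries at its para position a second phenyl ring with a fluorine meta to the link between the two, and C4 next to it bears one hydrogen: `Fc1cccc(-c2ccc([C:9]3=[CH:4][C:6](=[O:5])[C:2](=[O:8])[O:1]3)cc2)c1>>Fc1cccc(-c2ccc([C:9]([CH:4]=[C:6]=[O:5])=[O:1])cc2)c1.[C-:2]#[O+:8]`.

As drawn, from left to right, this step is a loss of carbon monoxide from a furan-2,3-dione to an alpha-oxoketene.

Five atoms make up the ring of the reactant: O1, C2, C6, C4 and C9. C2 and C6 are neighbouring carbonyl carbons, C2 with O8 and C6 with O5. C2 is also bonded to the ring oxygen O1, as the carbonyl carbon of a cyclic ester, while C6 is a ketone carbon bonded to C4. C4 and C9 share the carbon-carbon double bond of the ring, and O1 links C9 to C2. Two bonds break, O1-C2 and C2-C6, and both belong to C2, which departs with O8 as carbon monoxide. The C2-O8 bond rises to a triple bond, with a formal negative charge on C2 and a formal positive charge on O8 as drawn. The ring opens to a chain. The O1-C9 bond rises to a double bond, and C9 becomes a ketone carbon bearing the aryl group. The C4-C9 bond drops to a single bond, and the C6-C4 bond rises to a double bond. C6 then carries two double bonds, to C4 and to O5, as the central carbon of the ketene.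

Nothing was optimised in a solvent model: the gas-phase geometries are kept, and the energy in such a model is computed on them as they are; each barrier stands above the reactant at its lowest located minimum; the level is B3LYP-D3(BJ)/def2-SVP throughout, and the kind of energy is electronic. The barrier of this step is 28.6 kcal/mol in the gas phase, 32.1 kcal/mol in a conductor-like polarizable continuum model of acetonitrile: the change of medium shifts the barrier by +3.5 kcal/mol. Across the 368 steps counted in this class, the shifts centre on a median of +3.1 kcal/mol, with eight of ten inside +1.8 kcal/mol to +3.7 kcal/mol; this step belongs to those counted and lies within that span. Turning to a further step of this class, the barrier in the conductor-like model of acetonitrile is estimated as the one in the gas phase plus 3.1 kcal/mol; the margin on that is 1.3 kcal/mol, the farthest that the span runs from its median; the margin takes up the spread of the shift: how near a continuum model comes to a real solvent is another matter. On the present step 28.6 kcal/mol plus 3.1 kcal/mol comes out at 31.7 kcal/mol; the barrier computed in the conductor-like model of acetonitrile is 32.1 kcal/mol, a distance of 0.4 kcal/mol, inside the margin; had nothing been added, 3.5 kcal/mol would lie between the two.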